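How far along its path does the saddle point of this step lie, and where does that stand among the steps of its class?

The ring of atoms in which the bonds change is the place to begin, and the reaction as drawn tells us which atoms belong to it: `N#CC[N:9]=[N+:6]=[N-:2].C1CC1[CH:8]=[CH2:5]>>N#CC[N:9]1[N:6]=[N:2][CH2:5][C@H:8]1C1CC1`. As drawn, from left to right, this step is a 1,3-dipolar cycloaddition of an azide to an alkene. At the saddle point the reacting atoms form a ring of five atoms: N9, N6 and N2 from one partner, C8 and C5 from the other. Let us take the partners one at a time.

The azide `N#CC[N:9]=[N+:6]=[N-:2]` holds a chain of three nitrogen atoms. N9 is the inner end of that chain, and it carries the one substituent of the azide unit: a methylene group that bears a cyano group. N6 is the central nitrogen, drawn with a formal plus charge. N2 is the outer end, drawn with a formal minus charge, and it carries no substituent. N9-N6 and N6-N2 are both drawn as double bonds.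

The alkene `[CH2:5]=[CH:8]C1CC1` has one carbon-carbon double bond, C8-C5. C5 is a methylene end with two hydrogens. C8 has one hydrogen and a cyclopropyl group, a ring of three carbon atoms that stays as it is drawn on both sides of the arrow. Of the two alkene carbons, then, C8 alone carries a substituent.

Now read across to the product `N#CC[N:9]1[N:6]=[N:2][CH2:5][C@H:8]1C1CC1`. Each end of the nitrogen chain meets a carbon of the alkene: N9-C8 forms, and N2-C5 forms. No bond breaks as drawn. N9-N6 drops to a single bond, and C8-C5 drops to a single bond. N6-N2 is drawn double on both sides of the arrow. The formal charges on N6 and N2 are gone in the product.

The product holds a ring of five atoms, three nitrogens and two carbons, running N9, N6, N2, C5, C8. N9 keeps its methylene group with the cyano group, and C8 keeps its cyclopropyl group, so the two atoms with substituents are now bonded to each other. C8 is drawn as a stereocentre in the product.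

A bond's progress is the share made of its change in Wiberg bond order from end to end of the path; the energies, electronic, in the gas phase, at B3LYP-D3(BJ)/def2-SVP, count from the complex of the two partners. 16.9 kcal/mol is the barrier, -24.9 kcal/mol the reaction energy. The saddle point in numbers: N9-C8 2.24 Å (bond order 0.28) and N2-C5 2.10 Å (bond order 0.38). On the mean the two forming bonds have come 34% of their way at the saddle point; the 434 steps of its class computed alike show a median of 35%, eight of ten between 26% and 39%: this step lies inside that span. Cut in two at their median reaction energy, -21.0 kcal/mol, these steps part so: the more downhill half has its saddle points at a median of 34%, the other half at 37%: in this class the bonds have come less far at the saddle points of the more downhill steps; this step is of the more downhill half. From class to class: of the 87 classes computed alike, the third whose median reaction energies are the most downhill (-107.9 kcal/mol to -31.5 kcal/mol) has its classes' saddle points at a median of 27%, the middle third 39%, the third at the uphill end (-9.5 kcal/mol to +39.7 kcal/mol) 51%; this step's class, at -21.0 kcal/mol, is of the middle third; for related steps textbooks know this direction, the more downhill the earlier the saddle point, as the Hammond postulate. Within 9 points of the median of this step's class: there lie eight of ten or more of its steps, and so much a next step of the class has to allow for; less far the more downhill that next step is.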